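Start with what sits on the reacting atoms in `[BH3-:5][NH3+:7].COc1cccc([C:4](C(F)F)=[O:6])c1>>[BH2:5][NH2:7].COc1cccc([C@H:4](C(F)F)[OH:6])c1`. C4 is the carbon of a ketone. O6 is its oxygen, joined to it by a double bond. On one side C4 carries a difluoromethyl group, on the other a benzene ring, and that ring has a methoxy group in the meta position relative to C4. The partner is ammonia borane, a small molecule with two heavy atoms, B5 and N7, joined by a single bond. B5 has three hydrogens and a formal minus charge; N7 has three hydrogens and a formal plus charge.

Now count hydrogens across the arrow. On the left, C4 has no hydrogen and O6 has none. On the right, C4 holds the former H5 and O6 holds the former H7. H5 started on B5 and H7 started on N7. So each end of the boron-nitrogen unit hands one hydrogen to one end of the carbonyl group: the hydrogen from boron goes to carbon, and the hydrogen from nitrogen goes to oxygen.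

The boron-nitrogen product is `[BH2:5][NH2:7]`, where B5 and N7 each keep two hydrogens and neither bears a formal charge. The other product is a secondary alcohol, `COc1cccc([C@@H:4]([OH:6])C(F)F)c1`, with the difluoromethyl group and the ring still on C4. C4 now has four different groups on it, and the drawing gives it one configuration. Nothing on the ring changes as drawn, and the fluorines stay where they are. Everything that happens is written as one reaction step. What a chemist wants next is the height of its barrier.

Energies are electronic, at B3LYP-D3(BJ)/def2-SVP; the barrier is counted from the complex of the two partners; each number in a solvent rests on single points at the gas-phase geometries and is set against the gas phase; 0.5 kcal/mol or less counts as about the same. The calculation finds a barrier of 7.4 kcal/mol in the gas phase for this step. Acetonitrile raises the barrier by 4.2 kcal/mol in the conductor-like model and raises it by 5.8 kcal/mol in SMD. Toluene raises the barrier by 2.3 kcal/mol in the conductor-like model and raises it by 2.6 kcal/mol in SMD. Of the two solvents in the conductor-like model, acetonitrile gives the higher barrier, by 1.9 kcal/mol. By charge is meant the IAO charge. The named atoms are C4 and O6 of the ketone, B5 and N7 of ammonia borane and the hydrogens H7 and H5; H7-O6 and H5-C4 form, H7-N7 and B5-H5 break, and C4-O6 drops to a single bond. Signs aside, the named atoms bear 0.11 e less charge at the transition state than at the reactant end of the path. Of every 100 steps computed alike whose named atoms bear over 0.10 e less charge, signs aside, at the transition state, acetonitrile in the conductor-like model lowers the barrier in 31, leaves it about the same in 35 and raises it in 34: this step is one of the 34 with the higher barrier; in SMD acetonitrile raises this step's barrier.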